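`C[SiH:9](C)[CH2:7][C:5](c1cc(F)cc(F)c1)=[O:3]>>C[SiH:9](C)[O:3][C:5](c1cc(F)cc(F)c1)=[CH2:7]`

`C[SiH:9](C)[CH2:7][CH:5]=[O:3]>>C[SiH:9](C)[O:3][CH:5]=[CH2:7]`

The two reactions shown share their class: either one, taken from left to right as drawn, is a 1,3-shift of a silyl group from carbon to oxygen.

What stays the same in the 3,5-difluorophenyl member and the hydrogen member is the silicon unit, Si9 with its two methyl groups and its hydrogen, and the chain of C7, C5 and O3 that it acts on. The left-hand side of each reaction is a carbonyl compound with the silyl group on the methylene carbon next to the carbonyl carbon: a ketone in the 3,5-difluorophenyl member, an aldehyde in the hydrogen member. The right-hand side of each is an alkene with a terminal methylene end, and the silyl group now sits on the oxygen attached to the alkene. For both reactions, Si9-O3 forms and Si9-C7 breaks, while C7-C5 rises to a double bond and C5-O3 drops to a single bond. The one group that is changed stands on C5, an atom whose bonds change, and it stays there on both sides. In the 3,5-difluorophenyl member, C5 carries a ring carbon of the difluorinated benzene ring, and each fluorine-bearing ring carbon lies two ring bonds further off. In the hydrogen member, C5 carries a hydrogen atom in that place.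

Neither the level nor the medium changes: each number is a reaction energy at B3LYP-D3(BJ)/def2-SVP in the gas phase; either member's reaction energy is a difference between the reactant and the product, each at its lowest located minimum: right-hand side less left-hand side; lower means more negative or less positive, and a lower member is named only where the two differ by more than 1.0 kcal/mol; reactants and products keep the structures optimised at B3LYP-D3(BJ)/def2-SVP, where their harmonic frequencies are computed as well; each free energy is that of ideal gases at 1 atm and 298.15 K.

The 3,5-difluorophenyl member has a reaction energy of -7.3 kcal/mol in electronic energy, the hydrogen member one of -9.5 kcal/mol; the hydrogen member's reaction energy is the lower of the two, by 2.2 kcal/mol.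

The 3,5-difluorophenyl member's reaction energy in free energy amounts to -7.5 kcal/mol, the hydrogen member's to -8.8 kcal/mol; the difference comes to 1.3 kcal/mol, and the lower value belongs to the hydrogen member.

Run the hydrogen member's reaction forwards and the 3,5-difluorophenyl member's backwards, on paper: the energy of that exchange is the hydrogen member's reaction energy less the 3,5-difluorophenyl member's.

The step from electronic energy to free energy changes the reaction energy of the 3,5-difluorophenyl member by -0.2 kcal/mol and that of the hydrogen member by +0.7 kcal/mol; the difference was -2.2 kcal/mol and becomes -1.3 kcal/mol: a change of 0.9 kcal/mol.

For this class the count runs over 196 pairs, which draw on 185 reactions: by size, reaction energies shift by 0.5 kcal/mol in the median and differences change by 0.6 kcal/mol; eight in ten differences change by no more than 1.2 kcal/mol; 145 pairs can be ranked in electronic energy, and in free energy the ranking is unchanged in 136, reversed in none and lost, as too close, in 9; this pair was itself counted.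

If a further pair from the class is to be judged, take the difference as it stands in electronic energy and use that value in free energy: eight pairs out of ten stay within 1.2 kcal/mol; of the 145 ranked pairs the ranking survives in 136; for a single reaction energy the median shift, 0.5 kcal/mol, is not above the 0.6 kcal/mol by which a difference changes; what is measured is the change of the kind of energy, not the error of the harmonic treatment.

This pair's own difference changes by 0.9 kcal/mol between the two settings, within the rule's 1.2 kcal/mol; in electronic energy as in free energy, the lower reaction energy belongs to the hydrogen member.

How often such an estimate holds was counted on some computed cases of the class; for further cases it may hold less often.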